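The question: what does exchanging the methoxymethyl group for a cyclobutyl group change in the barrier and the transition state of the addition to the aldehyde `O=Cc1cccs1`? Start from the structures. In the drawn reaction `COC[C:8]#[N+:2][N-:9]C.c1csc([CH:7]=[O:3])c1>>COC[C:8]1=[N:2][N:9](C)[C@H:7](c2cccs2)[O:3]1`, C8 carries the methoxymethyl group, N9 carries a methyl group, and C7, the aldehyde carbon, carries a thiophene ring and a hydrogen. N2 stands between C8 and N9 and bears no group. In the second reaction, `C[N-:9][N+:2]#[C:8]C1CCC1.c1csc([CH:7]=[O:3])c1>>C[N:9]1[N:2]=[C:8](C2CCC2)[O:3][C@H:7]1c1cccs1`, a cyclobutyl group stands on C8 and nothing else differs.

The varied group sits directly on an atom that gains a bond. Two bonds form, C8-O3 and N9-C7, while C8-N2 drops from a triple to a double bond and O3-C7 drops to a single bond. The new ring holds five atoms: C8, N2, N9, C7 and O3. How high is the barrier in each member? What happens at the transition state to the bond on C8, and to the bond at the other end of the new ring? Where does charge sit on the reacting atoms, and where does the step end?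

Take the barrier to begin with: unless something else is named, barriers are counted from the separated molecules and given in electronic energy, in the gas phase, at ωB97M-V/def2-TZVP//B3LYP-D3(BJ)/def2-SVP. For this pair, going from the methoxymethyl member to the cyclobutyl member lowers the barrier in electronic energy above the separated molecules at ωB97M-V/def2-TZVP//B3LYP-D3(BJ)/def2-SVP in the gas phase by 4.6 kcal/mol, from 5.3 kcal/mol to 0.7 kcal/mol.

Now the two transition states, side by side. For what comes next, charges are IAO charges and bond orders are Wiberg bond orders in the IAO basis, at B3LYP-D3(BJ)/def2-SVP. On the position along the path, the transition state is early in both members. The next bond to ask about is C8-O3, the one that C8 gains. How long is it in each member? C8-O3 at the transition state of the cyclobutyl member, 2.14 Å, is longer than that bond at the transition state of the methoxymethyl member, 2.10 Å. N9 lies two bonds away from C8, through N2. What of N9-C7, and of the charge on C7? The two members are about the same in the N9-C7 distance and the charge on C7, all at the transition state.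

The charges on the other reacting atoms remain. For C8, the atom that bears the varied group, the charge on C8 at the transition state of the methoxymethyl member, 0.11 e, is more negative than that at the transition state of the cyclobutyl member, 0.17 e. For N9, the nitrogen bonded to C7 in the product, the charge on N9 at the transition state of the methoxymethyl member, -0.21 e, is more positive than that at the transition state of the cyclobutyl member, -0.24 e. The aldehyde oxygen O3 shows a charge of -0.47 e on O3 at the transition state of the methoxymethyl member, and the cyclobutyl member shows a charge of -0.49 e on O3 at the transition state of the cyclobutyl member.

Where does the step end? Both reactions end in the closed five-membered ring, and the reaction energy in electronic energy between the separate, relaxed molecules of the two sides at ωB97M-V/def2-TZVP//B3LYP-D3(BJ)/def2-SVP in the gas phase for the methoxymethyl member, -55.2 kcal/mol, is higher than that for the cyclobutyl member, -59.2 kcal/mol. A last look goes back to the two barriers: the barrier in electronic energy above the separated molecules at B3LYP-D3(BJ)/def2-SVP in the gas phase for the methoxymethyl member, 2.2 kcal/mol, is higher than that for the cyclobutyl member, -1.8 kcal/mol.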